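`COC(=O)O[C@@H:4](C)[C:1](=O)[N:7]=[N+:6]=[N-:5]`

Bonds first. C4-N7 forms. C4-C1 breaks. N7-N6 breaks. C1-N7 rises to a double bond. N6-N5 becomes the triple bond of dinitrogen. That is the whole list, so I draw it out. The reactant is `COC(=O)O[C@@H:4](C)[C:1](=O)[N:7]=[N+:6]=[N-:5]`. C4 carries a methyl group, a hydrogen and the carbonate oxygen, and none of those bonds is on my list. C4 moves from C1 to N7. N7 starts bonded to C1 and N6. It ends bonded to C1 and C4. C1 starts with three neighbours: C4, N7 and its oxygen. It ends with two. N6 and N5 end bonded only to each other. One molecule goes in and two come out: `COC(=O)O[C@@H](C)N=C=O` and `N#N`.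

One saddle point carries all of this. How high is it? Is that height a single number, once the structures are fixed? Which way does the number move from one method to the next, and by how much? I take these in turn, and I start by pinning down what I mean by the word barrier. What follows is electronic energy at ωB97M-V/def2-TZVP on geometries from B3LYP-D3(BJ)/def2-SVP in the gas phase wherever nothing else is named, with each barrier counted from the reactant at its lowest located minimum.

On that footing, this step has a barrier in electronic energy above the reactant at its lowest located minimum at ωB97M-V/def2-TZVP//B3LYP-D3(BJ)/def2-SVP in the gas phase that comes to 30.0 kcal/mol.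

Now I freeze the structures and vary the method alone. Keeping the structures of the saddle point and of the minima on both sides as B3LYP-D3(BJ)/def2-SVP gave them, the barrier in electronic energy above the reactant at its lowest located minimum in the gas phase is 37.5 kcal/mol at B3LYP-D3(BJ)/def2-SVP, 35.0 kcal/mol at M06-2X/6-31G(d), 33.6 kcal/mol at ωB97X-D/6-311+G(d,p), 40.6 kcal/mol at ωB97X-D/def2-SVP and 30.0 kcal/mol at ωB97M-V/def2-TZVP.

That gives me five numbers for one saddle point. Next I take the level that produced the geometries as my reference and write down the shifts one at a time. Set against B3LYP-D3(BJ)/def2-SVP, M06-2X/6-31G(d)//B3LYP-D3(BJ)/def2-SVP lowers the barrier, counted from the reactant at its lowest located minimum, by 2.5 kcal/mol, both in electronic energy in the gas phase. I move on to the next one. Set against B3LYP-D3(BJ)/def2-SVP, ωB97X-D/6-311+G(d,p)//B3LYP-D3(BJ)/def2-SVP lowers the barrier, counted from the reactant at its lowest located minimum, by 4.0 kcal/mol, both in electronic energy in the gas phase. One shift remains on my list. Set against B3LYP-D3(BJ)/def2-SVP, ωB97X-D/def2-SVP//B3LYP-D3(BJ)/def2-SVP raises the barrier, counted from the reactant at its lowest located minimum, by 3.1 kcal/mol, both in electronic energy in the gas phase.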